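`N(c1ccc(cc1)S(Nc1nnc(S(N)(=O)=O)s1)(=O)=O)/C(S)=[N:2]/[N:3]1[CH2:7][CH2:8][N:6]([CH2:1][CH2:5]1)[CH3:4]`

The thiadiazole ring with its sulfonamide group, the sulfonyl bridge, the benzene ring and the chain that leads from it to N2 keep their connections on both sides of the step, and one drawing serves for start and end: `N(c1ccc(cc1)S(Nc1nnc(S(N)(=O)=O)s1)(=O)=O)/C(S)=[N:2]/[N:3]1[CH2:7][CH2:8][N:6]([CH2:1][CH2:5]1)[CH3:4]`. No bond forms or breaks: this is a piperazine ring passing out of its chair. The folding part is the ring C1-C5-N3-C7-C8-N6, closed by the bond from N6 back to C1. Energies and coordinates stem from OrbMol v2, a neural network potential. The ring carries a substituent at each of its nitrogens, and these two atoms face each other across it. At N3 sits N2, double-bonded to a carbon that bears a sulfur and the nitrogen on the benzene ring; through this chain N3 holds the whole aromatic arm of the molecule. At N6 sits the methyl group C4. The four ring carbons C1, C5, C7 and C8 are methylene groups and carry no substituent.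

The drawing leaves several matters open. Which chair does the path leave, and where do N2 and C4 point in it? What shape does the ring reach at the end? How far does the ring pucker at each point, and does the sum of the bond angles at N6 change on the way? How high is the saddle point, and how far above the start does the second minimum lie?

The chair is the one in which N2 on N3 is axial and C4 on N6 is axial. The path starts from this chair, which need not be the lower one. From the chair the ring moves to a boat-like form. In the chair the total pucker of the ring is 0.53 Å, at the top 0.55 Å, in the boat-like form 0.74 Å. The total of the bond angles around N6 reads 334° at the top, against about 335° in the chair and about 335° in the boat-like form.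

The potential was fitted to ωB97M-V in def2-TZVPD. All the energies here belong to this one path. Barriers count from the starting minimum, in gas-phase electronic energy. The ring leaves the chair by a climb of 11.3 kcal/mol to the saddle point. The path was followed from a single starting conformer. The second minimum sits 6.6 kcal/mol above the first. Seen from that second minimum, the ring faces a barrier of 4.7 kcal/mol for the way back. This is the first leg of a ring inversion; the way on to the other chair was not computed.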